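The bonds to be made and broken can be read from the reaction as drawn: `O=[C:3]=[CH:4]Cl.O=[C:2]=[CH:7]Cl>>O=[C:3]1[C@H:4](Cl)[C:2](=O)[C@@H:7]1Cl`. As drawn, from left to right, this step is a [2+2] cycloaddition of two ketenes to a cyclobutane-1,3-dione. In one reactant, C3 is doubly bonded to oxygen and to C4, and C4 carries one chlorine and one hydrogen. The other reactant is the identical molecule, with C2 doubly bonded to oxygen and to C7, and with chlorine and hydrogen on C7. Two bonds form between the molecules: C4-C2 and C3-C7. Each new bond joins the oxygen-bearing carbon of one ketene to the chlorine-bearing carbon of the other. C4-C3 drops to a single bond, and C7-C2 drops to a single bond. The product has a four-membered ring in which the carbonyl carbons C3 and C2 alternate with C4 and C7. Both C4 and C7 are stereocentres in the product, with their configurations defined as drawn. As its zero a barrier has the separated molecules; a solvent model enters by single points alone, on the geometries optimised in the gas phase; the level is B3LYP-D3(BJ)/def2-SVP throughout, and the kind of energy is electronic. In the gas phase this step's barrier is 8.1 kcal/mol; in a conductor-like polarizable continuum model of toluene it is 6.1 kcal/mol, and the shift is -2.0 kcal/mol. Among the steps counted for the class, 51 in all, the shifts centre on a median of -2.5 kcal/mol, with eight of ten inside -3.5 kcal/mol to -1.7 kcal/mol; this step, itself counted, lies within that span. Should a further step of the class come up, the estimate of the barrier in the conductor-like model of toluene is the value in the gas phase less 2.5 kcal/mol; that estimate has a margin of 1.0 kcal/mol (so far does the span reach from its median); such a margin leaves the continuum model's own error aside. Carried out on this step, the rule gives 8.1 kcal/mol less 2.5 kcal/mol, that is 5.6 kcal/mol, beside 6.1 kcal/mol computed in the conductor-like model of toluene; the gap, 0.5 kcal/mol, lies inside the margin; the barrier in the gas phase, left as it is, lies 2.0 kcal/mol from the value computed in the conductor-like model of toluene.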